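Which groups sit on or next to the reacting atoms? They can be read off the step as drawn: `FC(F)(F)[C:2]([CH:6]=[CH2:3])=[O:5].C1CO[CH:8]=[CH:9]C1>>FC(F)(F)[C:2]1=[CH:6][CH2:3][C@H:9]2CCCO[C@H:8]2[O:5]1`.

The step drawn here, read from left to right, is a hetero-Diels-Alder reaction of a heterodiene with an alkene.

What does each partner bring? The heterodiene is the four-atom chain that runs from O5 through C2 and C6 to C3. A trifluoromethyl group sits on C2, the carbonyl carbon, and C3 is a methylene end. The alkene is the ring double bond C9-C8 of a six-membered cyclic enol ether. The ring oxygen sits on C8, and a ring methylene group sits on C9.

Which bonds are new on the product side? C3-C9 forms, and O5-C8 forms. These two bonds close a six-membered ring of O5, C2, C6, C3, C9 and C8, fused along C9-C8 to the ring of the enol ether. The product is one bicyclic molecule, and C8 in it carries two oxygens, O5 and the ring oxygen.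

Which double bonds are gone, and where does the remaining one stand? C2-O5 drops to a single bond, C3-C6 drops to a single bond, and C9-C8 drops to a single bond. C6-C2 rises to a double bond, with the trifluoromethyl group on its C2 end. C8 and C9 are stereocentres in the product, each drawn with a fixed configuration.

Throughout this class two molecules become one; for both reaction energies the reactant side's energy is taken off the product side's: a difference between the separate, relaxed molecules of the two sides; energies, geometries and harmonic frequencies alike come from B3LYP-D3(BJ)/def2-SVP, gas phase. For this step the calculation gives a reaction energy of -37.4 kcal/mol in electronic energy and of -32.4 kcal/mol with zero-point energy: its correction is +5.0 kcal/mol. Zero-point energy is what vibrations hold even at absolute zero; one molecule made from two has more vibrations than the two had together. Class aside, over 22,029 computed steps in which two molecules become one, none larger than 28 non-hydrogen atoms, the corrections centre on a median of +4.5 kcal/mol, with four in five between +3.4 kcal/mol and +5.6 kcal/mol; for a step whose class is not counted, that gives: electronic reaction energy plus 4.5 kcal/mol, margin 1.1 kcal/mol. That margin comes from the classes counted, most of them cycloadditions, and holds less often outside them. Among 174 counted steps of this class the median correction is +5.3 kcal/mol; +4.9 kcal/mol to +6.0 kcal/mol holds four in five; this step lies inside that range. Knowing the class sharpens the estimate: add 5.3 kcal/mol to the electronic reaction energy of a further step to reach the one with zero-point energy, margin 0.7 kcal/mol, as far as that range reaches from the median; a margin here is on the correction alone, not on the reaction energy's own accuracy. The coarser rule, worked on this step, gives -32.9 kcal/mol where the calculation has -32.4 kcal/mol: 0.5 kcal/mol apart, inside the coarser rule's margin of 1.1 kcal/mol. With the class's median instead, -37.4 kcal/mol plus 5.3 kcal/mol makes -32.1 kcal/mol, 0.3 kcal/mol away from the computed -32.4 kcal/mol, inside the class's margin of 0.7 kcal/mol; here the class's rule comes nearer.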